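`CC(=O)/[CH:3]=[CH:9]/[CH2:2][S@@:5](C)=[O:1]`

C3-O1 has to form and C2-S5 has to break in `CC(=O)/[CH:3]=[CH:9]/[CH2:2][S@@:5](C)=[O:1]>>CC(=O)[C@@H:3]([CH:9]=[CH2:2])[O:1][S:5]C`.

The step drawn here, read from left to right, is a [2,3]-sigmatropic rearrangement of an allylic sulfoxide or selenoxide (the Mislow-Evans type).

What is the molecule on the left? It is a sulfoxide. S5 carries O1, a methyl group and the methylene carbon C2, and it is a stereocentre as drawn. C2 is bonded to C9. C9 is joined to C3 by a double bond, and C3 bears an acetyl group that is drawn trans to C2 across that double bond.

What is the molecule on the right? It is a sulfenate ester. O1 bridges C3 and S5, and S5 has two neighbours, O1 and the methyl carbon. C3 is a stereocentre, bearing hydrogen, the acetyl group, O1 and C9.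

What becomes of the remaining bonds among these atoms? C3-C9 drops to a single bond, C9-C2 rises to a double bond, and S5-O1 drops to a single bond. C2 is the methylene end of a vinyl group on C3.

A reaction energy is the difference between the reactant and the product, each at its lowest located minimum; the geometries come from B3LYP-D3(BJ)/def2-SVP and stay the same at both levels; all energies are electronic energies in the gas phase.

This step's reaction energy reads -5.5 kcal/mol at B3LYP-D3(BJ)/def2-SVP and 7.2 kcal/mol at B3LYP-D3(BJ)/def2-TZVP; that is a shift of +12.7 kcal/mol; the reaction energy's sign turns between the two levels.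

In this class, with 191 steps counted, shifts run from +6.4 kcal/mol to +13.1 kcal/mol in eight cases of ten, with a median of +11.6 kcal/mol; this step is among those counted and lies inside that span.

As to a further step of the class, the class's rule gives that step's reaction energy at B3LYP-D3(BJ)/def2-TZVP as the one at B3LYP-D3(BJ)/def2-SVP plus 11.6 kcal/mol, allowing 5.2 kcal/mol, that span's farthest reach from its median; what the margin covers is the shift's spread among the counted steps, not the error of either level.

Applied to this step, the rule turns -5.5 kcal/mol into 6.1 kcal/mol (plus 11.6 kcal/mol); the calculation at B3LYP-D3(BJ)/def2-TZVP has 7.2 kcal/mol; the difference, 1.1 kcal/mol, is inside the margin; if the 11.6 kcal/mol is left out, the gap comes to 12.7 kcal/mol.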